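`Br/[CH:1]=[CH:8]/[CH:6]=[CH2:9].O=C[CH:2]=[CH2:4]`

Let us begin with the bonds. C9-C2 forms and C1-C4 forms; these are the two new bonds that join the diene `[CH2:9]=[CH:6]/[CH:8]=[CH:1]/Br` to its partner `[CH2:4]=[CH:2]C=O`. Within the diene, C9-C6 drops to a single bond and C8-C1 drops to a single bond, while C6-C8 rises to a double bond. In the partner, C2-C4 drops to a single bond. Follow the labels in `Br/[CH:1]=[CH:8]/[CH:6]=[CH2:9].O=C[CH:2]=[CH2:4]>>O=C[C@H:2]1[CH2:9][CH:6]=[CH:8][C@H:1](Br)[CH2:4]1` and you see where each group ends up: the bromine stays on C1, the aldehyde group stays on C2, and the product `O=C[C@H]1CC=C[C@H](Br)C1` is a cyclohexene.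

What does the saddle point look like? The reacting atoms form a ring of six atoms there, the arrangement is exo, and the diene is s-cis. The saddle point and the minima on both sides were optimised at B3LYP-D3(BJ)/def2-SVP; every other level you meet today is a single point on those geometries.

Now you need an energy, and an energy needs a convention. Here it is: barriers are counted from the separated molecules; unless something else is named they are given in electronic energy, in the gas phase, at B3LYP-D3(BJ)/def2-SVP. How high is the barrier at the geometry's own level? The calculation finds a barrier in electronic energy above the separated molecules at B3LYP-D3(BJ)/def2-SVP in the gas phase that comes to 11.3 kcal/mol. And what does the step give back? It comes with a -47.8 kcal/mol reaction energy in electronic energy between the separate, relaxed molecules of the two sides at B3LYP-D3(BJ)/def2-SVP in the gas phase.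

How does the number differ from level to level? Take the names one after another. Start with the closest relative by name, where you get a barrier in electronic energy above the separated molecules at B3LYP/def2-SVP//B3LYP-D3(BJ)/def2-SVP in the gas phase that comes to 20.7 kcal/mol. Against the starting level, in electronic energy in the gas phase, the change from B3LYP-D3(BJ)/def2-SVP to B3LYP/def2-SVP//B3LYP-D3(BJ)/def2-SVP raises the barrier, counted from the separated molecules, by 9.4 kcal/mol. The reaction energy here is a -39.5 kcal/mol reaction energy in electronic energy between the separate, relaxed molecules of the two sides at B3LYP/def2-SVP//B3LYP-D3(BJ)/def2-SVP in the gas phase.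

Next on your list, the single points yield a barrier in electronic energy above the separated molecules at PBE0-D3(BJ)/def2-SVP//B3LYP-D3(BJ)/def2-SVP in the gas phase that comes to 9.5 kcal/mol. For the shift, in electronic energy in the gas phase, the change from B3LYP-D3(BJ)/def2-SVP to PBE0-D3(BJ)/def2-SVP//B3LYP-D3(BJ)/def2-SVP lowers the barrier, counted from the separated molecules, by 1.8 kcal/mol.

What about the fourth name? There you find a barrier in electronic energy above the separated molecules at ωB97X-D/def2-SVP//B3LYP-D3(BJ)/def2-SVP in the gas phase that comes to 15.6 kcal/mol. As a shift, in electronic energy in the gas phase, the change from B3LYP-D3(BJ)/def2-SVP to ωB97X-D/def2-SVP//B3LYP-D3(BJ)/def2-SVP raises the barrier, counted from the separated molecules, by 4.3 kcal/mol.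

One level remains, and it is the one that also differs in its basis set. Its answer is a barrier in electronic energy above the separated molecules at M06-2X/6-31G(d)//B3LYP-D3(BJ)/def2-SVP in the gas phase that comes to 13.6 kcal/mol. Set beside the geometry's own level, in electronic energy in the gas phase, the change from B3LYP-D3(BJ)/def2-SVP to M06-2X/6-31G(d)//B3LYP-D3(BJ)/def2-SVP raises the barrier, counted from the separated molecules, by 2.3 kcal/mol.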